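What sits on the reacting atoms in `C[N:3](C)Cc1cc(F)cc(F)c1.C#C[CH2:1][Br:6]>>C#C[CH2:1][N+:3](C)(C)Cc1cc(F)cc(F)c1.[Br-:6]`? N3 carries two methyl groups and a benzyl group, and the ring of that benzyl group bears two fluorine atoms. C1 is a methylene that holds Br6 on one side and the alkyne on the other. As drawn, from left to right, this step is a Menshutkin reaction (an amine with an alkyl halide). N3-C1 forms and C1-Br6 breaks. On the right of the arrow N3 bears a positive charge and bromine stands alone as bromide, so a neutral pair has become a pair of ions.

What could be inferred from that drawing alone? The forecaster pictured N3 attacking C1 from the back. It reasoned that the polar continuum would stabilise the ions. It thought that the alkyne beside C1 would lower the barrier relative to a simple alkyl bromide. It argued that the two fluorine atoms would make N3 less nucleophilic. It expected them to nudge the barrier up and to make the step less favourable. The forecaster concluded that the saddle point should lie above the separated molecules and that the products should lie below them.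

A sceptic now asks how high the saddle point lies, and a height needs a zero and a kind of energy. Here the level is ωB97M-V/def2-TZVP//B3LYP-D3(BJ)/ma-def2-SVP (with p functions on hydrogen) in a conductor-like polarizable continuum model of acetonitrile and the energies are given in electronic energy, unless something else is named; a barrier is counted from the separated molecules; the geometries were optimised in that medium too. For the bare electronic energy the calculation gives a barrier of 10.8 kcal/mol in electronic energy above the separated molecules at ωB97M-V/def2-TZVP//B3LYP-D3(BJ)/ma-def2-SVP (with p functions on hydrogen) in a conductor-like polarizable continuum model of acetonitrile. As for the height of the saddle point, the blind forecast of 18.0 kcal/mol for the barrier in electronic energy above the separated molecules at ωB97M-V/def2-TZVP//B3LYP-D3(BJ)/ma-def2-SVP (with p functions on hydrogen) in a conductor-like polarizable continuum model of acetonitrile was 7.2 kcal/mol too high.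

Is that the barrier anyone should quote? The vibrations have yet to be counted. Zero-point energy comes in first, and the saddle point then shows a barrier of 12.1 kcal/mol in electronic energy with zero-point energy above the separated molecules at ωB97M-V/def2-TZVP//B3LYP-D3(BJ)/ma-def2-SVP (with p functions on hydrogen) in a conductor-like polarizable continuum model of acetonitrile. Enthalpy brings a barrier of 12.1 kcal/mol in enthalpy above the separated molecules at ωB97M-V/def2-TZVP//B3LYP-D3(BJ)/ma-def2-SVP (with p functions on hydrogen) in a conductor-like polarizable continuum model of acetonitrile. The next question concerns free energy, where the computed value is a barrier of 24.3 kcal/mol in free energy (harmonic, 1 atm) above the separated molecules at ωB97M-V/def2-TZVP//B3LYP-D3(BJ)/ma-def2-SVP (with p functions on hydrogen) in a conductor-like polarizable continuum model of acetonitrile.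

What about the softest vibrations? In the treatment of low modes after Grimme, each vibration's entropy lies between that of a harmonic oscillator and that of a free rotor, the softer vibrations standing closer to the rotor, while zero-point energy and enthalpy stay harmonic. That treatment yields a barrier of 25.4 kcal/mol in free energy (low modes after Grimme, 1 atm) above the separated molecules at ωB97M-V/def2-TZVP//B3LYP-D3(BJ)/ma-def2-SVP (with p functions on hydrogen) in a conductor-like polarizable continuum model of acetonitrile.

The standard state must also be named. The harmonic treatment at the molar standard state comes to a barrier of 22.4 kcal/mol in free energy (harmonic, 1 M) above the separated molecules at ωB97M-V/def2-TZVP//B3LYP-D3(BJ)/ma-def2-SVP (with p functions on hydrogen) in a conductor-like polarizable continuum model of acetonitrile. Low modes after Grimme at that standard state come to a barrier of 23.5 kcal/mol in free energy (low modes after Grimme, 1 M) above the separated molecules at ωB97M-V/def2-TZVP//B3LYP-D3(BJ)/ma-def2-SVP (with p functions on hydrogen) in a conductor-like polarizable continuum model of acetonitrile.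

One assumption remains to be questioned: the zero itself. From a second starting point the calculation reaches a barrier of 12.6 kcal/mol in electronic energy above the complex of the two partners at ωB97M-V/def2-TZVP//B3LYP-D3(BJ)/ma-def2-SVP (with p functions on hydrogen) in a conductor-like polarizable continuum model of acetonitrile. The same starting point in free energy shows a barrier of 15.5 kcal/mol in free energy (harmonic, 1 M) above the complex of the two partners at ωB97M-V/def2-TZVP//B3LYP-D3(BJ)/ma-def2-SVP (with p functions on hydrogen) in a conductor-like polarizable continuum model of acetonitrile. How far apart do the two zeros lie? Counted from the complex of the two partners the barrier in electronic energy at B3LYP-D3(BJ)/ma-def2-SVP (with p functions on hydrogen) in a conductor-like polarizable continuum model of acetonitrile is 3.9 kcal/mol higher than counted from the separated molecules. One caution: in a basis of this size each partner borrows the other's basis functions once the two are close, which lowers the complex and the transition state by a few kcal/mol against the separated molecules (basis-set superposition).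

Where does the step lead? The separate molecules show a reaction energy of -21.6 kcal/mol in electronic energy between the separate, relaxed molecules of the two sides at ωB97M-V/def2-TZVP//B3LYP-D3(BJ)/ma-def2-SVP (with p functions on hydrogen) in a conductor-like polarizable continuum model of acetonitrile. The blind forecast of -12.0 kcal/mol for the reaction energy in electronic energy between the separate, relaxed molecules of the two sides at ωB97M-V/def2-TZVP//B3LYP-D3(BJ)/ma-def2-SVP (with p functions on hydrogen) in a conductor-like polarizable continuum model of acetonitrile was 9.6 kcal/mol too high. The path has a reaction energy of -25.5 kcal/mol in electronic energy between the minima at the two ends of the path at ωB97M-V/def2-TZVP//B3LYP-D3(BJ)/ma-def2-SVP (with p functions on hydrogen) in a conductor-like polarizable continuum model of acetonitrile. Its minima also show a reaction energy of -26.2 kcal/mol in electronic energy between the minima at the two ends of the path at B3LYP-D3(BJ)/ma-def2-SVP (with p functions on hydrogen) in a conductor-like polarizable continuum model of acetonitrile.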